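`CC(C)/[CH:8]=[S+:6]/[O-:7].C[C:2](c1ncco1)=[CH2:9]>>CC(C)[C@H:8]1[S:6][O:7][C@@:2](C)(c2ncco2)[CH2:9]1`

`CC(C)/[CH:8]=[S+:6]/[O-:7].CC[C:2](C)=[CH2:9]>>CC[C@@:2]1(C)[O:7][S:6][C@@H:8](C(C)C)[CH2:9]1`

As drawn, from left to right, either reaction is a 1,3-dipolar cycloaddition of a sulfine (a thiocarbonyl oxide) to an alkene.

The single change sits on C2 of the alkene: an oxazol-2-yl group in the oxazol-2-yl member, an ethyl group in the ethyl member. The oxazol-2-yl group is a five-membered ring holding one oxygen and one nitrogen, joined to C2 through the ring carbon between those two atoms. The ethyl group is a plain two-carbon chain. Everything else is shared. The sulfine carries an isopropyl group and a hydrogen on C8; C8-S6 is drawn double, S6 bears the formal positive charge and O7 the formal negative one. The alkene has a terminal methylene, C9, double-bonded to C2, and C2 also bears a methyl group. In both members two bonds form: C8-C9 and O7-C2. C8-S6 drops to a single bond, and C9-C2 drops to a single bond. No atoms come apart, and the formal charges disappear. The changed group stands directly on C2, a reacting atom and one end of the new bond to O7. Each product is a saturated five-membered ring of C8, S6, O7, C2 and C9, with the isopropyl group still on C8. In the ring, C2 carries the methyl group and the changed group. Both products are drawn as single stereoisomers, with stereocentres at C2 and C8.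

The zero of both barriers is the separated molecules; no structure is optimised anew for either level: the geometries are those of B3LYP-D3(BJ)/def2-SVP; every barrier below is an electronic energy in the gas phase; a gap is called only where it is larger than 1.0 kcal/mol.

At M06-2X/def2-TZVP the barrier is 12.7 kcal/mol for the oxazol-2-yl member and 16.9 kcal/mol for the ethyl member: the two lie 4.2 kcal/mol apart, and the oxazol-2-yl member has the lower barrier.

The barriers at ωB97M-V/def2-TZVP are 13.1 kcal/mol for the oxazol-2-yl member and 17.0 kcal/mol for the ethyl member, a gap of 3.9 kcal/mol with the oxazol-2-yl member as the lower.

With the change of level the oxazol-2-yl member's barrier moves by +0.4 kcal/mol and the ethyl member's by +0.1 kcal/mol; the gap between the two, counted as the ethyl member's barrier less the oxazol-2-yl member's, changes from +4.2 kcal/mol to +3.9 kcal/mol, by 0.3 kcal/mol.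

Across 481 counted pairs of 378 reactions in this class, the same change of level moves a barrier by 0.3 kcal/mol in the median and a pair's gap by 0.2 kcal/mol, sizes without sign; eight of ten gaps move by 0.4 kcal/mol or less; counted over the 337 pairs whose gap is called at M06-2X/def2-TZVP: the same order at ωB97M-V/def2-TZVP in 320, the other order in none, too close to call in 17; this pair is among those counted.

Turning to a further pair of the class, the gap at ωB97M-V/def2-TZVP is usually found within 0.4 kcal/mol of the gap at M06-2X/def2-TZVP; against a gap's 0.2 kcal/mol, a barrier's own median move is 0.3 kcal/mol: more, but not twice as much; these numbers leave aside how near either level comes to the truth.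

This pair's gap moves by 0.3 kcal/mol, within the 0.4 kcal/mol that eight of ten keep; the order of the two holds, with the oxazol-2-yl member the lower at M06-2X/def2-TZVP as at ωB97M-V/def2-TZVP.

How often such an estimate holds was counted on some computed cases of the class; for further cases it may hold less often.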